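What sits on the atoms that react? The drawing has to answer that before anything else does: `C[Si:5][N:1]1CCOCC1.CC[SiH3:9]>>CC[SiH2:9][Si@@H:5](C)[N:1]1CCOCC1`. Si5 bears two groups, a methyl group and N1, and N1 is the nitrogen of a saturated six-membered ring that also holds an oxygen atom. Si9 bears an ethyl group and three hydrogens, and one of those three is H9. As drawn, from left to right, this step is an insertion of a silylene into the Si-H bond of a hydrosilane. The silylene in this step bears a group bonded through nitrogen on its silicon.

Which bonds have to change? Two bonds form, Si5-Si9 and Si5-H9, and one breaks, Si9-H9. Si5 ends up with four neighbours: its methyl group, N1, Si9 and the former H9. The ethyl group stays on Si9, and the ring stays on N1, as drawn.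

A sceptic asks next where any barrier for this change comes from. The saddle point and the minima on both sides were optimised at B3LYP-D3(BJ)/def2-SVP, and every other level named below is a single point on those geometries. Is one barrier enough for a reader of this step? What does each of the other levels do to it, and what becomes of the reaction energy? Energies are given in electronic energy at B3LYP-D3(BJ)/def2-SVP in the gas phase and a barrier is counted from the separated molecules, unless something else is named.

Take the dispersion term to begin with: what does it do here? At B3LYP-D3(BJ)/def2-SVP, in electronic energy, the D3(BJ) dispersion term lowers the barrier, counted from the separated molecules, by 6.9 kcal/mol. Now the basis set: what does the step to B3LYP-D3(BJ)/def2-TZVP do? Going from B3LYP-D3(BJ)/def2-SVP to B3LYP-D3(BJ)/def2-TZVP//B3LYP-D3(BJ)/def2-SVP, in electronic energy in the gas phase, moves the barrier, counted from the separated molecules, by 0.3 kcal/mol: the two values count as about the same. What happens to the barrier at ωB97M-V/def2-TZVP? Going from B3LYP-D3(BJ)/def2-SVP to ωB97M-V/def2-TZVP//B3LYP-D3(BJ)/def2-SVP, in electronic energy in the gas phase, moves the barrier, counted from the separated molecules, by 0.3 kcal/mol: the two values count as about the same. And what of ωB97X-D/def2-TZVP? Going from B3LYP-D3(BJ)/def2-SVP to ωB97X-D/def2-TZVP//B3LYP-D3(BJ)/def2-SVP, in electronic energy in the gas phase, lowers the barrier, counted from the separated molecules, by 1.7 kcal/mol.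

Differences alone leave open what the values themselves are, so each has to be named. The starting value is a barrier that comes to 11.8 kcal/mol in electronic energy above the separated molecules at B3LYP-D3(BJ)/def2-SVP in the gas phase. Next in line stands a barrier that comes to 18.7 kcal/mol in electronic energy above the separated molecules at B3LYP/def2-SVP//B3LYP-D3(BJ)/def2-SVP in the gas phase. The calculation then has a barrier that comes to 11.5 kcal/mol in electronic energy above the separated molecules at B3LYP-D3(BJ)/def2-TZVP//B3LYP-D3(BJ)/def2-SVP in the gas phase. After that comes a barrier that comes to 11.5 kcal/mol in electronic energy above the separated molecules at ωB97M-V/def2-TZVP//B3LYP-D3(BJ)/def2-SVP in the gas phase. The list closes with a barrier that comes to 10.1 kcal/mol in electronic energy above the separated molecules at ωB97X-D/def2-TZVP//B3LYP-D3(BJ)/def2-SVP in the gas phase.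

One question remains: how do the two sides of the drawn reaction lie relative to each other? The starting value for the step is a -34.2 kcal/mol reaction energy in electronic energy between the separate, relaxed molecules of the two sides at B3LYP-D3(BJ)/def2-SVP in the gas phase. Beside it stands a -28.7 kcal/mol reaction energy in electronic energy between the separate, relaxed molecules of the two sides at B3LYP/def2-SVP//B3LYP-D3(BJ)/def2-SVP in the gas phase. The next entry is a -34.0 kcal/mol reaction energy in electronic energy between the separate, relaxed molecules of the two sides at B3LYP-D3(BJ)/def2-TZVP//B3LYP-D3(BJ)/def2-SVP in the gas phase. Then comes a -33.2 kcal/mol reaction energy in electronic energy between the separate, relaxed molecules of the two sides at ωB97M-V/def2-TZVP//B3LYP-D3(BJ)/def2-SVP in the gas phase. The calculation closes with a -36.9 kcal/mol reaction energy in electronic energy between the separate, relaxed molecules of the two sides at ωB97X-D/def2-TZVP//B3LYP-D3(BJ)/def2-SVP in the gas phase.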